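In `CN(C)C(=O)[CH:2]=[N+:5]=[N-:6].FC(F)(F)[C:8]#[CH:4]>>CN(C)C(=O)[C@H:2]1[N:5]=[N:6][CH:4]=[C:8]1C(F)(F)F`, C2-C8 and N6-C4 have to be made, but what else changes, and how far does the barrier depend on the calculation?

As drawn, from left to right, this step is a 1,3-dipolar cycloaddition of a diazo compound to an alkyne.

Let us go through it patiently, beginning with the left-hand side. The diazo compound has C2 carrying one hydrogen and the carbonyl carbon of a dimethylamide group, and a chain of three atoms runs C2, N5, N6. As drawn, C2-N5 and N5-N6 are double bonds, N5 has a formal positive charge, N6 has a formal negative charge, and N6 is the open end of the chain. The alkyne has the triple bond C8-C4: C8 carries the trifluoromethyl group and C4 carries a hydrogen.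

Two bonds form, and each joins one molecule to the other. C2-C8 is a new carbon-carbon bond between the carbon with the dimethylamide group and the carbon with the trifluoromethyl group. N6-C4 is a new bond between the end nitrogen and the alkyne carbon with the hydrogen. As drawn, no bond breaks. C2-N5 drops to a single bond. C8-C4 drops from a triple to a double bond. N5-N6 is drawn as a double bond on both sides of the arrow, and the product has no formal charges.

The product holds a ring of five atoms: C2, N5, N6, C4 and C8. C2 now bears its hydrogen, the dimethylamide group, N5 and C8, and it is drawn as a stereocentre. C8 bears the trifluoromethyl group, and C4 keeps its hydrogen.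

Counted from the separated molecules: electronic energies, gas phase, geometries from B3LYP-D3(BJ)/def2-SVP throughout. Between B3LYP-D3(BJ)/def2-SVP and B3LYP-D3(BJ)/def2-TZVP this step's barrier moves by +4.8 kcal/mol: from 8.3 kcal/mol to 13.1 kcal/mol. In its class, 226 steps computed alike, the same change comes to +2.8 kcal/mol in the median and to between +1.8 kcal/mol and +4.6 kcal/mol in eight of ten: this step lies over the upper end of that span. What to allow for on a next step of this class computed alike: 1.8 kcal/mol around the barrier at B3LYP-D3(BJ)/def2-SVP with the class's median added, as in eight of ten or more of these steps. This step's own sum, 11.1 kcal/mol, misses its barrier at B3LYP-D3(BJ)/def2-TZVP by 2.0 kcal/mol: more than the allowance.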